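`CC(C)c1cc[c:1]([N:5]=[N+:8]=[N-:7])[n:6]c1`

The azide group sits on C1, and the ring nitrogen N6 is the direct neighbour of that carbon. Along the chain, N5 is bonded to C1, N8 is the central nitrogen with the formal positive charge, and N7 is the terminal nitrogen with the formal negative charge. An isopropyl group stands on the ring carbon para to C1 and is bonded to none of these labelled atoms. The step as drawn is `CC(C)c1cc[c:1]([N:5]=[N+:8]=[N-:7])[n:6]c1>>CC(C)c1cc[c:1]2[n:5][n:8][n:7][n:6]2c1`. The step drawn here, read from left to right, is an azide-tetrazole ring closure. The ring nitrogen N6 and the terminal nitrogen N7 become bonded, so one new bond, N6-N7, forms, and no bond is drawn as breaking. The product holds a five-membered ring of four nitrogens and one carbon, fused to the six-membered ring.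

The saddle point and the minima on both sides were optimised at B3LYP-D3(BJ)/def2-SVP; every other level discussed here is a single point on those structures. Two questions are open. How high is the barrier to closing the ring, and how far does that number differ from level to level? And does the closed ring lie above or below the azide at each of these levels?

What follows is electronic energy at B3LYP-D3(BJ)/def2-SVP in the gas phase wherever nothing else is named, with each barrier counted from the reactant at its lowest located minimum. For the structures' own level, the calculation gives a 20.7 kcal/mol barrier in electronic energy above the reactant at its lowest located minimum at B3LYP-D3(BJ)/def2-SVP in the gas phase. The first single point changes the basis set and keeps the functional, and it yields a 20.8 kcal/mol barrier in electronic energy above the reactant at its lowest located minimum at B3LYP-D3(BJ)/def2-TZVP//B3LYP-D3(BJ)/def2-SVP in the gas phase. A second functional on the same basis set brings a 20.3 kcal/mol barrier in electronic energy above the reactant at its lowest located minimum at PBE0-D3(BJ)/def2-TZVP//B3LYP-D3(BJ)/def2-SVP in the gas phase. The third functional in this comparison brings a 20.4 kcal/mol barrier in electronic energy above the reactant at its lowest located minimum at ωB97M-V/def2-TZVP//B3LYP-D3(BJ)/def2-SVP in the gas phase.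

Now the two sides of the step. The azide and the closed ring are separated by a reaction energy in electronic energy between the separate, relaxed molecules of the two sides at B3LYP-D3(BJ)/def2-SVP in the gas phase that comes to 0.7 kcal/mol. The first single point supplies a reaction energy in electronic energy between the separate, relaxed molecules of the two sides at B3LYP-D3(BJ)/def2-TZVP//B3LYP-D3(BJ)/def2-SVP in the gas phase that comes to 0.6 kcal/mol. The second functional supplies a reaction energy in electronic energy between the separate, relaxed molecules of the two sides at PBE0-D3(BJ)/def2-TZVP//B3LYP-D3(BJ)/def2-SVP in the gas phase that comes to -5.1 kcal/mol. The third supplies a reaction energy in electronic energy between the separate, relaxed molecules of the two sides at ωB97M-V/def2-TZVP//B3LYP-D3(BJ)/def2-SVP in the gas phase that comes to -5.3 kcal/mol.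

How far does each single-point barrier stand from the barrier at the level of the optimisation? Taking the levels in the same order, in electronic energy in the gas phase, the change from B3LYP-D3(BJ)/def2-SVP to B3LYP-D3(BJ)/def2-TZVP//B3LYP-D3(BJ)/def2-SVP moves the barrier, counted from the reactant at its lowest located minimum, by 0.0 kcal/mol, which counts as about the same. For the second functional, in electronic energy in the gas phase, the change from B3LYP-D3(BJ)/def2-SVP to PBE0-D3(BJ)/def2-TZVP//B3LYP-D3(BJ)/def2-SVP moves the barrier, counted from the reactant at its lowest located minimum, by 0.5 kcal/mol, which counts as about the same. For the third, in electronic energy in the gas phase, the change from B3LYP-D3(BJ)/def2-SVP to ωB97M-V/def2-TZVP//B3LYP-D3(BJ)/def2-SVP moves the barrier, counted from the reactant at its lowest located minimum, by 0.4 kcal/mol, which counts as about the same.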